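On the structures as drawn, the groups are easy to place. In diazoacetone, `CC(=O)[CH:9]=[N+:5]=[N-:6]`, the carbon C9 carries one hydrogen and an acetyl group, and the carbonyl carbon of that group is bonded directly to C9. C9 is double-bonded to N5, the central nitrogen with the formal plus charge, and N5 is double-bonded to N6, the end nitrogen with the formal minus charge. The partner is methyl isopropenyl sulfide, `[CH2:8]=[C:7](C)SC`. Its carbon-carbon double bond runs between C7 and C8. C7 carries a methyl group and a methylthio group, whose sulfur is bonded straight to C7. C8 is a methylene end with two hydrogens and no other group.

In the reaction, `CC(=O)[CH:9]=[N+:5]=[N-:6].CS[C:7](C)=[CH2:8]>>CS[C@@:7]1(C)[C@H:9](C(C)=O)[N:5]=[N:6][CH2:8]1`, two new bonds form: C9-C7 and N6-C8. C9-N5 drops to a single bond, and C7-C8 drops to a single bond. Every atom of both molecules ends up in one product, `CS[C@:7]1(C)[CH2:8][N:6]=[N:5][C@H:9]1C(C)=O`. That product is a five-membered ring of three carbons and two nitrogens. Going round the ring, the atoms run C7, C9, N5, N6, C8 and back to C7. N5 and N6 sit side by side in the ring, joined by a double bond as drawn. The acetyl group stays on C9, which keeps its hydrogen. C7 keeps its methyl and methylthio groups and now carries no hydrogen. C8 is a ring methylene between C7 and N6. The carbon with the acetyl group and the carbon with the methylthio group are neighbours in the ring, and both are stereocentres as drawn.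

55 reactions that we have computed ourselves make up a card of this reaction's class: each, as drawn, a 1,3-dipolar cycloaddition of a diazo compound to an alkene, each with a path that joins its two ends; all of them are computed here along the path that bonds the substituted carbon of the alkene to the carbon end of the dipole, pair a diazo compound with a 1,1-disubstituted alkene, and vary in the group on the diazo carbon and in the second group on the carbon that bears a methyl group. At ωB97M-V/def2-TZVP//B3LYP-D3(BJ)/def2-SVP in the gas phase, all energies are electronic; a barrier counts from the separated molecules. On the card the middle eight tenths of the barriers run from 13.5 kcal/mol to 24.3 kcal/mol, around a median of 18.8 kcal/mol. How far such an estimate carries, the members show: left out in turn and given the median of the others, they are missed by 3.3 kcal/mol on the mean; for 47% of them the estimate lies within two kcal/mol. Left out in its turn, this reaction is given 18.7 kcal/mol. Computed for this reaction itself, the barrier is 22.0 kcal/mol. This barrier lies inside the span in which eight of ten of the card's barriers lie. The estimate missed by 3.3 kcal/mol, too low; that is about as large as the card's mean error of 3.3 kcal/mol. At the saddle point, C9-C7 measures 2.23 Å to 2.31 Å in eight of ten of the card's reactions, 2.27 Å by the card's estimate and 2.26 Å in the calculation; N6-C8 measures 2.04 Å to 2.27 Å in eight of ten of the card's reactions, 2.13 Å by the card's estimate and 2.08 Å in the calculation. By how far its bonds have changed, this is a central transition state.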